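`Fc1ccc([C:8]#[N+:4][CH2-:5])cc1.C[C:6]#[C:7]c1ccoc1>>C[C:6]1=[C:7](c2ccoc2)[C:8](c2ccc(F)cc2)=[N:4][CH2:5]1`

`Fc1ccc([C:8]#[N+:4][CH2-:5])cc1.C[C:6]#[C:7]c1ccco1>>C[C:6]1=[C:7](c2ccco2)[C:8](c2ccc(F)cc2)=[N:4][CH2:5]1`

Taken from left to right as drawn, each of the two reactions is a 1,3-dipolar cycloaddition of a nitrile ylide to an alkyne.

The single change between the two structures lies in the furyl ring on C7: the 3-furyl member binds C7 through the ring carbon one atom removed from the ring oxygen, and the 2-furyl member through the ring carbon bonded to the ring oxygen. On the left-hand side of each reaction stand two molecules. One is the ylide that the two members share, a chain of C8, N4 and C5 with a fluorophenyl ring on C8, a formal positive charge on N4 and a formal negative charge on the methylene end C5. The other is the alkyne, with C6 and C7 as its triple-bonded carbons, a methyl group on C6 and the furyl ring on C7. On the right-hand side stands one molecule, a five-membered ring of C5, C6, C7, C8 and N4, with no formal charges. That ring holds two bonds absent from the left-hand side, C8-C7 and C5-C6. No pair of atoms bonded on the left-hand side is parted on the right-hand side. C7-C6 drops to a double bond, and the carbon-nitrogen triple bond of the ylide becomes a double bond. The changed group stands directly on C7 on both sides: on an alkyne carbon on the left-hand side, on a ring carbon on the right-hand side, and in each case on an atom whose bonds change.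

Reactants and products keep the structures optimised at B3LYP-D3(BJ)/def2-SVP, where their harmonic frequencies are computed as well; both reaction energies are defined alike: the difference between the separate, relaxed molecules of the two sides, with the left-hand side subtracted; two reaction energies within 1.0 kcal/mol of each other are too close to call; otherwise the more negative one is named as the lower; the level B3LYP-D3(BJ)/def2-SVP and the gas phase are common to the four reaction energies; free energy is meant at 298.15 K, with each molecule as an ideal gas at 1 atm; where two molecules become one, the free motion of two is traded for vibration in one, and the entropy so lost puts the reaction energy in free energy above the electronic one.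

For the reaction energy in electronic energy the calculation returns -89.2 kcal/mol for the 3-furyl member and -89.9 kcal/mol for the 2-furyl member; with a difference of 0.7 kcal/mol no lower member is named.

In free energy the 3-furyl member shows a reaction energy of -67.7 kcal/mol, the 2-furyl member one of -69.6 kcal/mol: a difference of 1.9 kcal/mol, and the 2-furyl member lies lower.

Run the 2-furyl member's reaction forwards and the 3-furyl member's backwards, on paper: the energy of that exchange is the 2-furyl member's reaction energy less the 3-furyl member's.

From electronic energy to free energy, +21.5 kcal/mol is the shift of the 3-furyl member's reaction energy and +20.3 kcal/mol that of the 2-furyl member's; that takes the difference from -0.7 kcal/mol to -1.9 kcal/mol: a change of 1.2 kcal/mol.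

The count for this class covers 175 pairs built from 187 reactions: a reaction energy shifts by 19.3 kcal/mol in the median, a difference by 0.4 kcal/mol (sizes only); eight in ten differences change by 0.8 kcal/mol at most; a lower member can be named in electronic energy in 99 pairs: in free energy the same member is lower in 82, the other in none, and the call is too close in 17; the pairs counted for the class include this pair.

For one more pair from the class, no correction is applied: the difference in electronic energy is taken over in free energy, and eight times out of ten that misses by 0.8 kcal/mol or less; in 82 of the 99 ranked pairs the lower member stays the same; a difference changes by 0.4 kcal/mol in the median, a reaction energy on its own shifts by 19.3 kcal/mol: at least twice as much; the accuracy of the harmonic treatment is not what these counts test.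

This pair: a change of 1.2 kcal/mol in the difference, outside the 0.8 kcal/mol that covers eight pairs in ten; in electronic energy no lower member can be named, while in free energy the 2-furyl member lies lower.

How often such an estimate holds was counted on some computed cases of the class; for further cases it may hold less often.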